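Bonds to make in `CC(C)(c1ccc(Cl)cc1)[C:1]#[CH:4].Cl[B:9](Cl)[Cl:7]>>CC(C)(c1ccc(Cl)cc1)/[C:1](=[CH:4]/[B:9](Cl)Cl)[Cl:7]`: C4-B9 and C1-Cl7; the one bond to break is B9-Cl7. As drawn, from left to right, this step is a haloboration of an alkyne, boron and the halogen adding to one side over four centres.

Now the partners, for future me. The alkyne `[CH:4]#[C:1]C(C)(C)c1ccc(Cl)cc1` is terminal: C4 is the end carbon and bears one hydrogen, C1 is the inner alkyne carbon, and C4-C1 is drawn triple. C1 is attached to a quaternary carbon, which carries two methyl groups and a benzene ring with a chlorine para to that attachment. So the two alkyne carbons are easy to tell apart: one has a hydrogen, the other this quaternary carbon. The other partner, `Cl[B:9](Cl)[Cl:7]`, is boron trichloride: B9 is three-coordinate and carries nothing but chlorines. Cl7 is one of those three, and the label just picks out the chlorine that ends up on carbon; the other two are drawn alike and remain on B9.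

As drawn, boron goes to the terminal carbon and chlorine to the inner one. In the product `CC(C)(/[C:1]([Cl:7])=[CH:4]/[B:9](Cl)Cl)c1ccc(Cl)cc1`, C4 bears its hydrogen and a dichloroboryl group, C1 bears Cl7 and the quaternary carbon, and C4-C1 is drawn double. The boron group and the quaternary carbon are drawn on opposite sides of that double bond.

Barriers from the separated molecules, in electronic energy, in the gas phase, on geometries optimised at B3LYP-D3(BJ)/def2-SVP. -3.0 kcal/mol: by so much this step's barrier moves from M06-2X/def2-TZVP, 13.0 kcal/mol, to ωB97M-V/def2-TZVP, 10.0 kcal/mol. In its class the 87 steps computed alike have a median move of -2.5 kcal/mol; eight of ten moves range from -3.2 kcal/mol to -1.9 kcal/mol: this step lies inside that span. The ωB97M-V/def2-TZVP barrier of a next step computed alike is estimated from its M06-2X/def2-TZVP barrier by adding the class's median, and 0.7 kcal/mol is the allowance: for eight of ten or more of the counted steps the allowance was enough. Before anything is added, this step's two barriers stand 3.0 kcal/mol apart; the sum comes to 10.5 kcal/mol with the median, 0.5 kcal/mol away: within the allowance. This step is one of the 87 steps counted.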